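How high is the barrier for `c1cc2c(sn(c2=O)C[C@@]([O-:8])([NH+:5]2CCCC2)OCC(F)(F)F)cc1.[nH:6]1[c:3](cccc1)=[O:10]>>c1cc2c(n(sc2cc1)C[C@]([N:5]1CCCC1)([OH:8])OCC(F)(F)F)=O.[OH:10][c:3]1cccc[n:6]1`, and where do the two protons stand at the top?

The forecaster pictured the pyridone as a shuttle with two working ends.

Take the drawn structures slowly before following that thought. In the substrate one carbon bears O8, N5, the oxygen of the trifluoroethoxy group and a methylene group. O8 carries a negative charge. N5 belongs to a five-membered ring and carries a positive charge and H5. The pyridone holds H6 on N6, and N6 is bonded to C3, which carries O10 as a double bond. Across the arrow two bonds form, O8-H6 and H5-O10, and two break, N5-H5 and N6-H6. On the right O8 and N5 carry no charge, and O10 bears the former H5.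

The forecaster reasoned that O8 would be very basic and would pull H6 from N6 readily. The trifluoroethoxy group and the ammonium centre should temper that basicity somewhat. The forecaster judged H5 on the ammonium nitrogen to be acidic. The forecaster reasoned that O10 would gain basicity as soon as the pyridone gave up H6, so H6 should run ahead of H5. At the highest point H6 should sit largely on O8, in a bond only slightly longer than a normal hydroxyl bond. H5 should be nearer N5, with a partly formed bond to O10. The forecaster argued that the remaining cost would lie mainly in compressing the N5 to O10 contact and in separating charge in a fleeting ion pair. Strong electrostatic attraction should offset much of that cost.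

Now to what the calculation says.

What happens here is a proton relay by way of 2-pyridone which converts a zwitterionic tetrahedral adduct into the neutral one.

The origin of the energies and geometries is OrbMol v2, which is a neural network potential.

Gas-phase electronic energy is meant, counted from the reactant-side minimum; at the start of the path the molecules lie together as a single complex.

How high is the climb? The calculation arrives at a barrier of 4.8 kcal/mol. The blind guess of 3.5 kcal/mol for the barrier was 1.3 kcal/mol too low. For the step as a whole it reports a -0.7 kcal/mol reaction energy from the first minimum to the last, with the products still together as one complex. A single conformer and arrangement of the partners was followed, and a lower one may exist.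

Next comes the transition state, one proton at a time. The bond orders are Wiberg values, by GFN2-xTB.

Begin with H6. In the reactant H6 is on N6, with N6-H6 measuring 1.05 Å in the path's first minimum. In the product the former H6 is on O8, with O8-H6 of length 1.00 Å at the product end. At the saddle point H6 sits between the two, with an N6-H6 separation of 1.38 Å at the saddle point and a bond order of 0.34 for N6-H6. On the O8 side the same picture has a bond order of 0.53 for O8-H6 and O8-H6 at 1.13 Å at the transition state. The guess of 1.06 Å for O8-H6 turned out 0.07 Å too short.

H5 is the other proton. In the reactant it is on N5, with N5-H5 measuring 1.05 Å at the reactant end of the path, and in the product it is on O10, with H5-O10 at 1.00 Å at the product end. The saddle point has an N5-H5 distance of 1.13 Å in the transition structure and a bond order of 0.64 for N5-H5. The ring of the pyridone comes in here too, where the calculation shows a bond order of 1.37 for O10-C3. On the O10 side of H5 the computed structure shows a bond order of 0.25 for H5-O10 and H5-O10 at 1.41 Å in the transition structure. The forecast of 1.30 Å for H5-O10 turned out 0.11 Å too short. The potential was fitted to ωB97M-V with def2-TZVPD. To match DFT on like steps, the energy of the saddle point was lowered by three tenths of a kcal/mol. Zero-point energy is missing from the electronic energies, while a hydrogen moves in this step.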